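Given `C[C:7](C)=[CH:9]N.[H]/N=[C:8](\C)[NH2:4]>>[H]/N=[C:8](\C)[C@H:9](N)[C:7](C)(C)[NH2:4]`, the forecaster reasoned that the carbon-nitrogen bond C8-N4 of one molecule would add across the carbon-carbon double bond of the other in a single four-centre event. Partner A is `[H]/N=[C:8](\C)[NH2:4]`, which bears N4 and C8, and partner B is `C[C:7](C)=[CH:9]N`, which bears C7 and C9.

What do the drawings show? In partner A, C8 carries a methyl group, an imine nitrogen and the amino nitrogen N4. In partner B, C7 carries two methyl groups and is double-bonded to C9, which carries an amino group and a hydrogen. In the product C8 is bonded to C9 and N4 is bonded to C7, so C8-C9 forms, N4-C7 forms and C8-N4 breaks, while C7-C9 drops to a single bond. The imine part of partner A appears unchanged on both sides.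

Which atoms should meet? The forecaster mistakenly reasoned that the nitrogen on C9 would push electron density onto C9, whereas in an enamine that density goes to the far carbon, here C7. It reasoned that C8 would be the natural electrophilic site. On those premises, C8-C9 should form ahead of the rest. The forecaster argued that positive character would build on C7, and that C7 would tolerate it with its two methyl groups.

What of the nitrogen on the move? The forecaster thought that the C8-N4 bond would be relatively strong. It reasoned that the departing nitrogen would have to re-pyramidalise, and that this would keep N4-C7 long at the transition state.

What should all this cost? The forecaster reasoned that four atoms in such an array could not align well for simultaneous bonding. It argued that nothing in the surroundings would stabilise the separated charge, and it concluded that both would weigh on the barrier.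

And the look of the transition state? The forecaster pictured it as midway overall. C8-C9 should be fairly advanced there, and N4-C7 should be clearly longer and less developed.

How high is the climb in the calculation? Barriers are counted from the complex of the two partners; unless something else is named they are given in electronic energy, in the gas phase, at ωB97M-V/def2-TZVP//B3LYP-D3(BJ)/def2-SVP. A preliminary figure is a barrier in electronic energy above the separated molecules at B3LYP-D3(BJ)/def2-SVP in the gas phase that comes to 53.0 kcal/mol. The calculation gives a barrier in electronic energy above the complex of the two partners at ωB97M-V/def2-TZVP//B3LYP-D3(BJ)/def2-SVP in the gas phase that comes to 62.6 kcal/mol. The blind forecast of 44.0 kcal/mol for the barrier in electronic energy above the complex of the two partners at ωB97M-V/def2-TZVP//B3LYP-D3(BJ)/def2-SVP in the gas phase came out 18.6 kcal/mol too low.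

And the far end of the path? There the computed profile closes with a -2.2 kcal/mol reaction energy in electronic energy between the minima at the two ends of the path at ωB97M-V/def2-TZVP//B3LYP-D3(BJ)/def2-SVP in the gas phase.

Where does the energy go at the saddle point? The electronic distortion energy of partner A at B3LYP-D3(BJ)/def2-SVP in the gas phase, 31.0 kcal/mol, is larger than that of partner B, 25.4 kcal/mol. Beside these stands an electronic interaction energy of -3.5 kcal/mol between the two distorted partners at the transition state at B3LYP-D3(BJ)/def2-SVP in the gas phase.

What do the distances look like? The reacting atoms form a ring of four atoms at the transition state. The optimised structure has a C8-C9 distance of 1.86 Å at the transition state. The forecast of 1.97 Å for C8-C9 came out 0.11 Å too long, which counts as a hit.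

The other new bond comes to an N4-C7 distance of 1.99 Å. The forecast of 2.25 Å for N4-C7 came out 0.26 Å too long.

For the bond that breaks, the computed path has a C8-N4 distance of 1.37 Å at the reactant end of the path and a C8-N4 distance of 1.51 Å at the transition state. The two new bonds end at a C8-C9 distance of 1.54 Å at the product end of the path and an N4-C7 distance of 1.47 Å.

By bond order is meant the Wiberg bond order in the IAO basis, by charge the IAO charge, at B3LYP-D3(BJ)/def2-SVP. What happens on the four atoms? On partner B the calculation finds C7 with a charge of -0.06 e at the reactant end of the path and C7 with a charge of 0.19 e at the transition state. Its other carbon shows C9 with a charge of -0.05 e at the reactant end of the path and C9 with a charge of -0.12 e at the transition state. Partner A has C8 with a charge of 0.29 e at the reactant end of the path and C8 with a charge of 0.25 e at the transition state. Partner B has given up 0.13 e of charge at the transition state, and partner A has taken up 0.13 e of charge at the transition state.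

How far has each bond come? The computed structure carries a C8-C9 bond order of 0.56 at the transition state, an N4-C7 bond order of 0.42 and a C8-N4 bond order of 0.89. The double bond of partner B stands at a C7-C9 bond order of 1.14. C8-C9 has covered 58% of the way to its product bond order. N4-C7 has covered 42% of the way to its product bond order, and C8-N4 has covered 25% of the way to its product bond order. At the transition state, N4-C7 is less advanced than C8-C9. Along the path C8-N4 lags behind C8-C9, and along the path N4-C7 changes before C8-N4. The path has a single stage, with a synchronicity of 0.80 at the transition state. On average the three forming and breaking bonds stand at 42% of their change in bond order at the transition state. The blind forecast that the transition state would be central holds: the transition state is central.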